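The 1,3-dioxolan-2-yl member is drawn as `C[C@@H:1](C1OCCO1)[C:8](=O)[CH:4]=[N+:9]=[N-:2]>>C[C@@H:1](C1OCCO1)[CH:4]=[C:8]=O.[N:9]#[N:2]`, the methoxycarbonyl member as `COC(=O)[C@@H:1](C)[C:8](=O)[CH:4]=[N+:9]=[N-:2]>>COC(=O)[C@@H:1](C)[CH:4]=[C:8]=O.[N:9]#[N:2]`. The pair shown is made of two reactions of a single class: from left to right as drawn, a Wolff rearrangement each time.

The two structures differ in one group on C1: the 1,3-dioxolan-2-yl member carries a five-membered ring with two oxygen atoms, bonded to C1 through the ring carbon between those oxygens, and the methoxycarbonyl member carries an ester group, bonded to C1 through its carbonyl carbon. The left-hand side of each reaction is a single molecule, in which C1 is bonded to the carbonyl carbon C8, C8 to C4, and C4 to the diazo unit of N9 and N2. The right-hand side consists of two molecules: a ketene, with the chain C1, C4, C8 ending in the carbonyl oxygen, and dinitrogen, made of N9 and N2. In both members, C1-C4 is the new bond, and C1-C8 and C4-N9 are lost. C8-C4 rises to a double bond, and N9-N2, drawn double on the left-hand side, is a triple bond on the right-hand side. On both sides the changed group stands directly on C1, an atom whose bonds change. C1 separates it from C8 on the left-hand side and from C4 on the right-hand side.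

Which member has the lower, that is the more negative, reaction energy is said only for differences above 1.0 kcal/mol; only the level changes; the reaction energies stay electronic and in the gas phase; reactants and products keep the structures optimised at B3LYP-D3(BJ)/def2-SVP, at whichever level their energy is computed; either member's reaction energy is a difference between the separate, relaxed molecules of the two sides: right-hand side less left-hand side. The 1,3-dioxolan-2-yl member's reaction energy at B3LYP-D3(BJ)/def2-SVP amounts to -23.1 kcal/mol, the methoxycarbonyl member's to -20.5 kcal/mol; the 1,3-dioxolan-2-yl member's reaction energy is the lower of the two, by 2.6 kcal/mol. At ωB97M-V/def2-TZVP, -35.0 kcal/mol is computed as the reaction energy of the 1,3-dioxolan-2-yl member, -32.6 kcal/mol as that of the methoxycarbonyl member; the two differ by 2.4 kcal/mol, with the 1,3-dioxolan-2-yl member the lower. On paper, the methoxycarbonyl member's reaction forwards and the 1,3-dioxolan-2-yl member's backwards add up to an exchange, whose energy is the methoxycarbonyl member's reaction energy less the 1,3-dioxolan-2-yl member's. The 1,3-dioxolan-2-yl member's reaction energy shifts by -11.9 kcal/mol between B3LYP-D3(BJ)/def2-SVP and ωB97M-V/def2-TZVP; the methoxycarbonyl member's shifts by -12.1 kcal/mol; the difference reads +2.6 kcal/mol at B3LYP-D3(BJ)/def2-SVP and +2.4 kcal/mol at ωB97M-V/def2-TZVP and so changes by 0.2 kcal/mol. Within the class (135 counted pairs from 108 reactions), the median shift of a reaction energy is 11.5 kcal/mol in size, the median change of a difference 0.3 kcal/mol; eight in ten differences change by 0.9 kcal/mol or less; of 63 pairs with a lower member at B3LYP-D3(BJ)/def2-SVP, that member is still the lower at ωB97M-V/def2-TZVP in 55, the other one in none, and the call is too close in 8; this pair is part of that count. If the pair is a new one of this class, the difference at B3LYP-D3(BJ)/def2-SVP is kept as the estimate at ωB97M-V/def2-TZVP, with 0.9 kcal/mol either way covering eight cases out of ten; in 55 of the 63 ranked pairs the lower member stays the same; single reaction energies are shifted at least twice as much, 11.5 kcal/mol against 0.3 kcal/mol in the median; the 0.9 kcal/mol reflects how the differences scatter, not how accurate either level is. In this pair the difference changes by 0.2 kcal/mol, within the rule's 0.9 kcal/mol; the 1,3-dioxolan-2-yl member stays the lower member, at B3LYP-D3(BJ)/def2-SVP and at ωB97M-V/def2-TZVP.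

How often such an estimate holds was counted on some computed cases of the class; for further cases it may hold less often.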